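What becomes of this small ring with its two methylene groups, and how far does the barrier of that step depend on the kind of calculation?

Let us begin with the groups on the reacting atoms, read straight from the reaction as drawn: `C=[C:9]1[C:6](=O)[NH:3][C:2]1=C>>C=[C:9]=[C:6]=O.C=[C:2]=[NH:3]`. A class means here the same pattern of bonds that form, break or change their order, between the same elements; its members are steps of two public data sets, computed anew.

The reactant is a lactam with a ring of four atoms, joined in the order C2, N3, C6, C9 and back to C2. All four ring atoms are reacting atoms. C2 carries an exocyclic methylene group through a double bond, and its neighbour C9 carries another in the same way. C6 is the carbonyl carbon of the lactam, with its oxygen attached outside the ring, and it is bonded to C9 on one side and to N3 on the other. N3 is the amide nitrogen and bears one hydrogen. The ring has no other substituent.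

Now the bonds. C2-C9, which links the two methylene-bearing carbons, breaks. N3-C6, the amide bond of the lactam, breaks as well. These two bonds lie opposite each other in the ring, so the ring opens into two separate molecules. No pair of atoms that is unbonded in the reactant becomes bonded. C6-C9 rises to a double bond, and N3-C2 rises to a double bond. At the saddle point, the reacting atoms form a ring of four atoms.

One product is a ketene with a methylene end, in which C9 now bears two double bonds, one to its methylene carbon and one to C6. The other product is a ketenimine, in which C2 now bears two double bonds, one to its methylene carbon and one to N3, and N3 bears its hydrogen.

Both barriers are electronic energies in the gas phase, counted from the minimum at the reactant end of the path, on geometries from B3LYP-D3(BJ)/def2-SVP. This step's barrier is 79.1 kcal/mol at M06-2X/def2-TZVP and 80.5 kcal/mol at ωB97M-V/def2-TZVP: it moves by +1.4 kcal/mol. The class's own record, 85 steps computed alike: a median move of +0.6 kcal/mol, eight of ten from -0.3 kcal/mol to +1.7 kcal/mol: this step lies inside that span. In eight of ten or more of these steps the class's median, added to the barrier at M06-2X/def2-TZVP, gave the barrier at ωB97M-V/def2-TZVP to within 1.1 kcal/mol: on a next step of the class computed alike allow for that much. For this step too the sum came within the allowance: 79.7 kcal/mol, 0.8 kcal/mol from its barrier at ωB97M-V/def2-TZVP; with nothing added the two barriers lie 1.4 kcal/mol apart; this step is one of the 85 steps counted.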